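`COC[S:1]C.Clc1ccc([C:2](=[O:8])[O:3][OH:7])cc1`

S1-O7 and H7-O8 have to be made, and O7-H7 and O7-O3 have to be broken, in this reaction: `COC[S:1]C.Clc1ccc([C:2](=[O:8])[O:3][OH:7])cc1>>COC[S@@:1](C)=[O:7].Clc1ccc([C:2]([OH:8])=[O:3])cc1`. The step drawn here, read from left to right, is an oxidation of a sulfide or thiophene at sulfur by a peracid.

Which molecules meet here? The sulfide is `COCSC`, methoxymethyl methyl sulfide. The peracid is `O=C(OO)c1ccc(Cl)cc1`, the peroxy acid of para-chlorobenzoic acid. Leaving the step are the sulfoxide `COC[S@@](C)=O` and para-chlorobenzoic acid itself, `O=C(O)c1ccc(Cl)cc1`.

What sits on the sulfur? S1 carries two carbon groups as drawn: a methyl group and a methoxymethyl group. The methylene carbon of the methoxymethyl group stands between S1 and the methoxy oxygen, so an oxygen atom sits two bonds away from S1.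

What sits at the other reacting end? C2 is the carbon of the peracid group. It bears O8 by a double bond, O3 by a single bond, and a benzene ring, which carries a chlorine atom para to C2. O3 links C2 to O7, and O7 carries H7. The chain of reacting atoms thus reads C2, O3, O7, H7, with O8 as the doubly bonded oxygen on C2.

What becomes of O7? It starts between O3 and H7, and it ends on S1 alone. S1-O7 forms, and the product draws it as a double bond. O7-O3 breaks and O7-H7 breaks, so O7 gives up both of the bonds it had in the peracid. S1 ends with three bonded neighbours: the methyl carbon, the methylene carbon and O7.

What becomes of H7 and the acid group? H7 stays on the side of the acid. H7-O8 forms, so the oxygen that was doubly bonded carries the hydrogen in the product. O3-C2 rises to a double bond and C2-O8 drops to a single bond. C2 holds both O3 and O8 at each end of the reaction, and the double bond has changed places between them.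

Two bonds form, two break and two change their order, all in the same step as drawn. The benzene ring with its chlorine, the methyl group and the methoxymethyl group pass through unchanged. How far have these bonds come at the saddle point?

How far a bond has come means the share that it has made of its change in Wiberg bond order between the path's two ends; energies are electronic, at B3LYP-D3(BJ)/def2-SVP, in the gas phase, counted from the complex of the two partners. 14.5 kcal/mol up to the saddle point, -38.2 kcal/mol from end to end of the path. The saddle point in numbers: S1-O7 2.18 Å (bond order 0.44), H7-O8 1.69 Å (bond order 0.13), O7-H7 1.00 Å (bond order 0.73) and O7-O3 1.81 Å (bond order 0.52).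

At the saddle point the four forming and breaking bonds have come 26% of their way on the mean; its class, 74 steps computed alike, has a median of 26%, with eight of ten from 22% to 32%: this step lies inside that span. Up to a reaction energy of -41.7 kcal/mol, their median, these steps make up the more downhill half, with saddle points at a median of 24%; the other half at 28%: in this class the bonds have come less far at the saddle points of the more downhill steps; this step is of the less downhill half. Taken class by class, 116 classes computed alike: the classes' saddle points lie at a median of 27% in the third with the most downhill median reaction energies (-107.7 kcal/mol to -31.9 kcal/mol), 40% in the middle third, 51% in the third at the uphill end (-6.0 kcal/mol to +37.8 kcal/mol); this step's class, at -41.7 kcal/mol, belongs to the first third; for related steps textbooks know this direction, the more downhill the earlier the saddle point, as the Hammond postulate. On a next step of this step's class allow for 6 points to either side of the class's median: eight of ten or more of its steps lie within that; less far the more downhill that next step is. A basis as small as def2-SVP describes oxidised sulfur poorly. With the geometries unchanged, a better level, ωB97M-V/def2-TZVP, gives this step a reaction energy of -49.1 kcal/mol. At ωB97M-V/def2-TZVP the median reaction energy for this step's class would be about -52 kcal/mol in place of -41.7 kcal/mol.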